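What stands on the reacting atoms? The drawing says it plainly: `C=C/[CH:1]=[N+:4](\C)[CH2-:9].C/[CH:5]=[CH:7]\C(F)(F)F>>C=C[C@@H:1]1[N:4](C)[CH2:9][C@H:5](C)[C@@H:7]1C(F)(F)F`. C1 carries a vinyl group and is double-bonded to N4. N4 holds the positive charge and carries a methyl group. C9 is a methylene end with the negative charge, bonded to N4. In the alkene, C5 carries a methyl group and C7 a trifluoromethyl group.

The step drawn here, read from left to right, is a 1,3-dipolar cycloaddition of an azomethine ylide to an alkene.

The drawn product settles which atoms meet: C1 meets C7, the carbon with the trifluoromethyl group, and C9 meets C5, the carbon with the methyl group. Two bonds form, C1-C7 and C9-C5, and the drawn product has a ring of five atoms: C1, N4, C9, C5 and C7. C1-N4 drops to a single bond, and C7-C5 drops to a single bond. Check the substituents on that ring: the vinyl group on C1, a methyl group on N4, two hydrogens on C9, a methyl group on C5, the trifluoromethyl group on C7. The calculation has an endo transition state, with methyl as its reference group.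

The drawing holds no energy and no place on the path. Those come from the calculation, whose terms a sceptic asks to see. Unless the sentence names something else, read every energy as electronic energy at B3LYP-D3(BJ)/def2-SVP in the gas phase and every barrier as measured from the complex of the two partners. The bond orders are of Wiberg's kind, in the IAO basis and the charges are IAO charges.

Take C1-C7 and C9-C5: where do they stand near the start of the stretch? At 2% of the stretch of the path in which the bonds change, the electronic energy at B3LYP-D3(BJ)/def2-SVP in the gas phase is 0.6 kcal/mol above the complex of the two partners, with C1-C7 at 2.86 Å (bond order 0.07), C9-C5 at 2.70 Å (0.12).

Where does the transition state lie? The transition state comes at 24% of the stretch of the path in which the bonds change.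

How far have the forming bonds come at that saddle point? At the transition state the two forming bonds stand, on average, at 19% of their change in bond order; under 40% counts as early and over 60% as late, so it is early; the per cent of the stretch measures something else, the place on the way.

How high does the saddle point stand? The calculation gives a barrier of 1.6 kcal/mol above the complex of the two partners, in electronic energy at B3LYP-D3(BJ)/def2-SVP in the gas phase. Beside it stands a barrier of 2.7 kcal/mol above the complex of the two partners, in electronic energy at ωB97M-V/def2-TZVP//B3LYP-D3(BJ)/def2-SVP in the gas phase.

The path has a single stage.

What has become of C1-C7 and C9-C5 further along? At 76% of the stretch of the path in which the bonds change, the electronic energy at B3LYP-D3(BJ)/def2-SVP in the gas phase is 22.0 kcal/mol below the complex of the two partners, with C1-C7 at 2.13 Å (bond order 0.63), C9-C5 at 1.61 Å (0.92).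

Finished there? At 76% of that stretch the path is not yet at its end: the energy there lies 23.8 kcal/mol above the minimum at the product end of the path. The calculation puts the step at a reaction energy of -45.8 kcal/mol between the minima at the two ends of the path, in electronic energy at B3LYP-D3(BJ)/def2-SVP in the gas phase. For steps of this kind the more reliable ωB97M-V/def2-TZVP puts the reaction energy about 9 kcal/mol lower than B3LYP-D3(BJ)/def2-SVP does, which would make it about -55 kcal/mol for this step.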